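Which bonds have to be made and broken in this step, `C[CH2:5][CH2:7][O:9]C(=O)NO>>[H]/[C-:7]=[O+:9]/C(=O)NO.C[CH3:5]`? Steps of two public data sets, computed anew, with the same pattern of forming, breaking and order-changing bonds between the same elements make up its class. Take the bonds by their labels. C5-H7 has to form, C7-H7 and C7-C5 break, and C7-O9 rises to a double bond. That makes one new bond and two lost, with a fourth bond changing its order.

What is the reactant? It is `C[CH2:5][CH2:7][O:9]C(=O)NO`, a carbamate. A propyl chain sits on O9, and O9 is joined to the carbonyl carbon, whose other neighbour is a nitrogen bearing a hydrogen and a hydroxyl group. Where are the reacting atoms in that chain? C7 is the carbon on O9, and it bears two hydrogens, H7 among them. C5 is the middle methylene, joined to C7 on one side and to the terminal methyl group on the other. The methyl group, the carbonyl group and the nitrogen with its hydroxyl group carry none of the bonds that change.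

What shape do the reacting atoms take at the saddle point? There, C5, H7 and C7 form a ring of three atoms, and C7-O9 lies outside that ring.

What comes out? Two molecules do. One is ethane, `C[CH3:5]`, in which C5 now bears the former H7 beside its methyl group. The other is `[H]/[C-:7]=[O+:9]/C(=O)NO`, in which C7 bears a single hydrogen and a formal negative charge, and O9 bears a formal positive charge.

The geometries come from B3LYP-D3(BJ)/def2-SVP; the barriers, electronic energies in the gas phase, count from the minimum at the reactant end of the path. -0.3 kcal/mol: by so much this step's barrier moves from M06-2X/def2-TZVP, 87.8 kcal/mol, to ωB97M-V/def2-TZVP, 87.5 kcal/mol. Eight of ten of the 223 steps of its class computed alike show a move between -2.2 kcal/mol and -0.2 kcal/mol, with a median of -0.8 kcal/mol: this step lies inside that span. The barrier at M06-2X/def2-TZVP with the class's median added came within 1.4 kcal/mol of the barrier at ωB97M-V/def2-TZVP in eight of ten or more of these steps: allow for as much on a next step of the class. On this step itself 87.8 kcal/mol with the median added gives 87.0 kcal/mol, 0.5 kcal/mol from the 87.5 kcal/mol at ωB97M-V/def2-TZVP: within that allowance; taken as it is, the barrier at M06-2X/def2-TZVP misses that at ωB97M-V/def2-TZVP by 0.3 kcal/mol; this step is one of the 223 steps counted.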